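`CC1(C(F)(F)F)C[C:9](=[O+:5][O-:4])C1`

Two methylene groups flank C9, the reacting carbon of the step `CC1(C(F)(F)F)C[C:9](=[O+:5][O-:4])C1>>CC1(C(F)(F)F)C[C:9]2(C1)[O:5][O:4]2`. The step drawn here, read from left to right, is a closure of a carbonyl oxide to a dioxirane. The reactant is built on a four-membered carbocycle. Its methylene groups link C9 to the ring carbon across from it, a quaternary centre that bears a methyl group and a trifluoromethyl group. C9 carries no hydrogen; outside the ring it is double-bonded to O5. O5 bears a formal positive charge and is singly bonded to the terminal O4, which bears a formal negative charge. The new bond is C9-O4, and it joins the terminal oxygen to the carbon that already holds O5. C9-O5 drops to a single bond. The product is a spiro compound: C9 is now shared by the carbocycle and a dioxirane ring of C9, O5 and O4, it bears both oxygen atoms by single bonds, and neither oxygen bears a formal charge. The two barriers told here count from the reactant at its lowest located minimum; in this class one molecule passes through the saddle point; all at B3LYP-D3(BJ)/def2-SVP in the gas phase, the geometries and harmonic frequencies too. No vibration is ever at rest; what all of them keep at absolute zero is the zero-point energy, and its change enters the barrier. A barrier of 18.8 kcal/mol with zero-point energy stands beside this step's electronic barrier of 19.8 kcal/mol: the correction is -1.0 kcal/mol. Four in five corrections among 32 counted steps of this class fall between -1.4 kcal/mol and -0.7 kcal/mol; the median is -0.9 kcal/mol; the step told here lies inside that range. The rule to carry over: electronic barrier less 0.9 kcal/mol gives the barrier with zero-point energy, within 0.5 kcal/mol for at least four in five counted steps. What the median correction gives here, 18.9 kcal/mol, misses the computed 18.8 kcal/mol by 0.1 kcal/mol: inside the margin.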